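`Br[C:5]([CH:1]=[CH2:4])=[CH2:2].C[C:7]#[C:8]C#N>>C[C:7]1=[C:8](C#N)[CH2:2][C:5](Br)=[CH:1][CH2:4]1`

`F[C:5]([CH:1]=[CH2:4])=[CH2:2].C[C:7]#[C:8]C#N>>C[C:7]1=[C:8](C#N)[CH2:2][C:5](F)=[CH:1][CH2:4]1`

As drawn, from left to right, either reaction is a Diels-Alder reaction with an alkyne as the dienophile.

The single change between the two structures is the halogen on C5: the bromo member carries a bromine atom there, the fluoro member a fluorine atom. In each member this atom stands on a diene, a chain of four carbon atoms in the sequence C2, C5, C1, C4, with double bonds at C5-C2 and C4-C1 and a single bond at C1-C5. Both members share one partner, an alkyne with its triple bond at C7-C8, a methyl group on C7 and a cyano group on C8. In both reactions two new bonds form, C4-C7 and C2-C8, and the drawing shows no bond breaking outright. C5-C2 and C4-C1 each drop to a single bond, C1-C5 rises to a double bond, and the triple bond C7-C8 becomes a double bond. C5 takes on no new bond itself; it is bonded directly to C2, one of the two diene atoms that do. The product of each member is a ring of six carbon atoms, in the sequence C7, C8, C2, C5, C1, C4, with methylene groups at C2 and C4; it keeps the methyl group, the cyano group and the halogen on their atoms.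

No lower barrier is named where the two lie within 1.0 kcal/mol; the numbers compared are barriers at B3LYP-D3(BJ)/def2-SVP in the gas phase; one set of geometries, from B3LYP-D3(BJ)/def2-SVP, serves both kinds of energy, and the harmonic frequencies come from there too; the two barriers have the same kind of zero: the separated molecules; to get the zero-point-corrected energy, the harmonic vibrations' zero-point energy is added to the electronic energy.

In electronic energy one finds a barrier of 18.2 kcal/mol for the bromo member and of 19.4 kcal/mol for the fluoro member: the two lie 1.2 kcal/mol apart, and the bromo member has the lower barrier.

In the zero-point-corrected energy the barrier is 19.5 kcal/mol for the bromo member and 20.6 kcal/mol for the fluoro member; the bromo member's is the lower by 1.1 kcal/mol.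

The change from electronic energy to the zero-point-corrected energy moves the bromo member's barrier by +1.3 kcal/mol and the fluoro member's by +1.2 kcal/mol; the gap, the fluoro member's barrier less the bromo member's, goes from +1.2 kcal/mol to +1.1 kcal/mol: a move of 0.1 kcal/mol.

Over 215 counted pairs, made of 239 reactions of this class, a gap moves by 0.1 kcal/mol in the median where a barrier moves by 1.1 kcal/mol (sizes alone), and by 0.2 kcal/mol or less in eight pairs of ten; of the 138 pairs with a called gap in electronic energy the order is the same in the zero-point-corrected energy for 134, the other way round for none and too close to call for 4; this pair is one of those counted.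

When a further pair of the class is taken up, the gap in the zero-point-corrected energy is usually found within 0.2 kcal/mol of the gap in electronic energy; the barriers themselves move at least twice as far: 1.1 kcal/mol in the median against 0.1 kcal/mol; how true the harmonic treatment is lies outside these numbers.

Here the gap moves by 0.1 kcal/mol, which is within the allowance of 0.2 kcal/mol; and the order stands: the lower barrier is the bromo member's in electronic energy and in the zero-point-corrected energy.

How often such an estimate holds was counted on some computed cases of the class; for further cases it may hold less often.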